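On seeing `C=[CH:3][O:9][C:5](O)(O)[O:6]C`, the forecaster thought of a vinyl group that would hop from one oxygen to another across a carbon. The drawn structures say what has to happen. C3 is bonded to O9, O9 to C5, and C5 to O6, which carries a methyl group. In the products `O[C:5](O)=[O:9]` and `C=[CH:3][O:6]C`, C3-O6 forms, C3-O9 breaks and C5-O6 breaks. The reacting atoms C3, O9, C5 and O6 form a ring of four atoms at the transition state.

The forecaster reasoned that such a small ring would give poor orbital overlap to a carbon that has to bridge two oxygens at once. It thought that the two hydroxyl groups on C5 would ease the way toward the carbonyl group, and that the strong new carbonyl bond would pull the reaction along. The forecaster judged that the cost of the four-centre arrangement should nonetheless decide the height of the barrier. The forecaster argued that C3 would trade one bond to oxygen for another while C5 let go of O6, so it expected a balanced saddle point, with both breaking bonds stretched and the new bond partly made.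

What has to be known before any of this can be weighed? To begin with, whether there is one saddle point of the right kind. The optimised structure has a single imaginary frequency of 741i cm-1, and the path runs in one stage.

How long are the breaking bonds there? The vinyl carbon's old bond starts from a C3-O9 distance of 1.36 Å at the reactant end of the path and the calculation finds a C3-O9 distance of 1.78 Å at the transition state. On that bond, the forecast of 1.95 Å for C3-O9 is 0.17 Å longer than the calculated value. The other breaking bond starts from a C5-O6 distance of 1.39 Å at the reactant end of the path and shows a C5-O6 distance of 1.62 Å at the transition state. The forecast of 1.85 Å for C5-O6 is 0.23 Å longer than the calculated value. The new bond stands at a C3-O6 distance of 1.70 Å, on its way to a C3-O6 distance of 1.35 Å at the product end of the path.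

Lengths alone do not say how much of each change is done. For that a measure is needed: by bond order is meant the Wiberg bond order in the IAO basis, by charge the IAO charge, at B3LYP-D3(BJ)/def2-SVP. By this measure, C3-O6 has made 52% of its change in bond order at the transition state, and C3-O9 has made 54% of its change in bond order. For the bond from the central carbon to the methoxy oxygen, C5-O6 has made 39% of its change in bond order. Over all of them, the three forming and breaking bonds have made 48% of their change in bond order on average, and the calculation assigns a synchronicity of 0.90 at the transition state. Where on the path does that place the saddle point? The blind forecast that the transition state would be central holds: the saddle point is central.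

What remains is the height, and a height needs a convention: barriers are counted from the minimum at the reactant end of the path; unless something else is named they are given in electronic energy, in the gas phase, at M06-2X/def2-TZVP//B3LYP-D3(BJ)/def2-SVP. The reaction as a whole comes with a reaction energy of -12.8 kcal/mol in electronic energy between the minima at the two ends of the path at M06-2X/def2-TZVP//B3LYP-D3(BJ)/def2-SVP in the gas phase. The climb to the four-membered ring comes out as a 61.0 kcal/mol barrier in electronic energy above the minimum at the reactant end of the path at M06-2X/def2-TZVP//B3LYP-D3(BJ)/def2-SVP in the gas phase. Against that number, the blind forecast of 48.0 kcal/mol for the barrier in electronic energy above the minimum at the reactant end of the path at M06-2X/def2-TZVP//B3LYP-D3(BJ)/def2-SVP in the gas phase lies 13.0 kcal/mol under the calculated value.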